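Read the groups off the drawing first, in the reaction `C[Si:1](C)(C)[O:2]/[CH:3]=[CH:5]\[C:6](c1ccncc1)=[O:7]>>C[Si:1](C)(C)[O:7]/[C:6](c1ccncc1)=[CH:5]\[CH:3]=[O:2]`. On the left, Si1 carries three methyl groups, and its fourth bond goes to O2. On its other side O2 is bonded to C3, a carbon that bears one hydrogen and has a double bond to C5, which also bears one hydrogen. C5 has a single bond to C6, the carbon of a ketone: C6 has a double bond to O7, and its third partner is a pyridine ring. That ring has six atoms and is attached through the carbon opposite its nitrogen. As drawn, from left to right, this step is a 1,5-shift of a silyl group between the two oxygens of a silyl enol ether of a 1,3-dicarbonyl compound.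

At the start, O2 is bonded to silicon, while O7 is bonded to C6 alone. Three carbons, C3, C5 and C6, form an unbroken chain between these two oxygens. Reading from left to right, O7-Si1 forms and O2-Si1 breaks, and the three methyl groups stay on Si1. The chain changes its bonds in the same step. C6-C5 rises to a double bond and C5-C3 drops to a single bond, so the carbon-carbon double bond now lies on the other side of C5. C3-O2 rises to a double bond and O7-C6 drops to a single bond. What is new in the product, `C[Si:1](C)(C)[O:7]/[C:6](=[CH:5]\[CH:3]=[O:2])c1ccncc1`, is an aldehyde at C3 and a silyl ether oxygen at O7, on a C6 that keeps its pyridine ring.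

Geometries from B3LYP-D3(BJ)/def2-SVP; on them electronic energies in the gas phase, barriers from the reactant at its lowest located minimum. At B3LYP-D3(BJ)/def2-SVP this step's barrier is 11.1 kcal/mol, at ωB97M-V/def2-TZVP 10.8 kcal/mol: a move by -0.3 kcal/mol. Eight of ten of the 49 steps of its class computed alike show a move between -0.5 kcal/mol and +0.5 kcal/mol, with a median of +0.1 kcal/mol: this step lies inside that span. Between B3LYP-D3(BJ)/def2-SVP and ωB97M-V/def2-TZVP the class's median move is small, +0.1 kcal/mol: on a next step of this class computed alike it is the allowance that counts: 0.6 kcal/mol around the barrier at B3LYP-D3(BJ)/def2-SVP with the median added, as in eight of ten or more of these steps. Held against this step: the sum, 11.2 kcal/mol, lies 0.4 kcal/mol from the barrier at ωB97M-V/def2-TZVP, 10.8 kcal/mol: inside the allowance.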